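In the azide `C=C[N:2]=[N+:6]=[N-:9]` the vinyl group sits on N2, the inner end of the chain N2, N6, N9, and N9 is the free terminus. In the alkyne `C[C:4]#[C:8]C(F)F` a methyl group sits on C4 and a difluoromethyl group on C8. The step as drawn is `C=C[N:2]=[N+:6]=[N-:9].C[C:4]#[C:8]C(F)F>>C=C[n:2]1[n:6][n:9][c:8](C(F)F)[c:4]1C`. The step drawn here, read from left to right, is a 1,3-dipolar cycloaddition of an azide to an alkyne. N2-C4 and N9-C8 form, so a ring of five atoms closes, with the vinyl group on N2, the methyl group on C4 and the difluoromethyl group on C8.

From the structures the forecaster reasoned that both new bonds would have to form at carbons already carrying substituents. It argued that the difluoromethyl group would activate the alkyne only weakly. The forecaster thought the vinyl group would make the azide a somewhat better partner. It judged the link from N9 to the carbon with the difluoromethyl group to be the electronically favorable choice. The forecaster concluded that the barrier should lie a bit above that of the simplest azide and alkyne pair. It also expected an exothermic step, since two new sigma bonds would form and the alkyne was thought to be a high-energy group.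

Energies are given in electronic energy at ωB97M-V/def2-TZVP//B3LYP-D3(BJ)/def2-SVP in the gas phase and a barrier is counted from the complex of the two partners, unless something else is named. The calculation finds a barrier of 23.4 kcal/mol above the complex of the two partners, in electronic energy at ωB97M-V/def2-TZVP//B3LYP-D3(BJ)/def2-SVP in the gas phase. The blind forecast of 25.0 kcal/mol for the barrier in electronic energy above the complex of the two partners at ωB97M-V/def2-TZVP//B3LYP-D3(BJ)/def2-SVP in the gas phase lies 1.6 kcal/mol over the calculated value and counts as a hit.

Zero-point energy is the vibrational energy that a molecule keeps even at absolute zero. With this term included, the step has a barrier of 23.5 kcal/mol above the complex of the two partners, in electronic energy with zero-point energy at ωB97M-V/def2-TZVP//B3LYP-D3(BJ)/def2-SVP in the gas phase. Going from electronic energy to electronic energy with zero-point energy at B3LYP-D3(BJ)/def2-SVP in the gas phase moves the barrier, counted from the complex of the two partners, by 0.1 kcal/mol: the two values count as about the same. Enthalpy is the next kind of energy, and for it the saddle point stands at a barrier of 22.4 kcal/mol above the complex of the two partners, in enthalpy at ωB97M-V/def2-TZVP//B3LYP-D3(BJ)/def2-SVP in the gas phase. Going from electronic energy to enthalpy at B3LYP-D3(BJ)/def2-SVP in the gas phase moves the barrier, counted from the complex of the two partners, by 1.0 kcal/mol: the two values count as about the same.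

Free energy comes next, and the harmonic treatment yields a barrier of 26.8 kcal/mol above the complex of the two partners, in free energy (harmonic, 1 atm) at ωB97M-V/def2-TZVP//B3LYP-D3(BJ)/def2-SVP in the gas phase. Going from electronic energy to free energy (harmonic, 1 atm) at B3LYP-D3(BJ)/def2-SVP in the gas phase raises the barrier, counted from the complex of the two partners, by 3.4 kcal/mol. A change of standard state yields a barrier of 26.8 kcal/mol above the complex of the two partners, in free energy (harmonic, 1 M) at ωB97M-V/def2-TZVP//B3LYP-D3(BJ)/def2-SVP in the gas phase. Treating the low modes after Grimme brings a barrier of 25.3 kcal/mol above the complex of the two partners, in free energy (low modes after Grimme, 1 atm) at ωB97M-V/def2-TZVP//B3LYP-D3(BJ)/def2-SVP in the gas phase. Going from electronic energy to free energy (low modes after Grimme, 1 atm) at B3LYP-D3(BJ)/def2-SVP in the gas phase raises the barrier, counted from the complex of the two partners, by 1.9 kcal/mol. With that treatment and the other standard state, the step has a barrier of 25.3 kcal/mol above the complex of the two partners, in free energy (low modes after Grimme, 1 M) at ωB97M-V/def2-TZVP//B3LYP-D3(BJ)/def2-SVP in the gas phase.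

The geometries can stay as they are while the level of theory changes. With the saddle point and the minima on both sides kept as optimised at B3LYP-D3(BJ)/def2-SVP, the barrier in electronic energy above the complex of the two partners in the gas phase comes to 18.6 kcal/mol at B3LYP-D3(BJ)/def2-SVP, 17.7 kcal/mol at B3LYP-D3(BJ)/6-31G(d), 22.6 kcal/mol at M06-2X/6-31G(d), 20.3 kcal/mol at PBE0-D3(BJ)/def2-TZVP and 23.4 kcal/mol at ωB97M-V/def2-TZVP. Taken level by level, with B3LYP-D3(BJ)/def2-SVP as the reference, B3LYP-D3(BJ)/6-31G(d)//B3LYP-D3(BJ)/def2-SVP moves the barrier, counted from the complex of the two partners, by no more than 0.9 kcal/mol, in electronic energy in the gas phase: the two values count as about the same. Next, with B3LYP-D3(BJ)/def2-SVP as the reference, M06-2X/6-31G(d)//B3LYP-D3(BJ)/def2-SVP gives a barrier, counted from the complex of the two partners, that is 4.0 kcal/mol higher, in electronic energy in the gas phase. Finally, with B3LYP-D3(BJ)/def2-SVP as the reference, PBE0-D3(BJ)/def2-TZVP//B3LYP-D3(BJ)/def2-SVP gives a barrier, counted from the complex of the two partners, that is 1.7 kcal/mol higher, in electronic energy in the gas phase.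

Beyond the saddle point the path ends in the product `C=Cn1nnc(C(F)F)c1C`. The step shows a -69.3 kcal/mol reaction energy between the minima at the two ends of the path, in electronic energy at B3LYP-D3(BJ)/def2-SVP in the gas phase. The path shows a -71.0 kcal/mol reaction energy between the minima at the two ends of the path, in electronic energy at ωB97M-V/def2-TZVP//B3LYP-D3(BJ)/def2-SVP in the gas phase. The blind forecast of -60.0 kcal/mol for the reaction energy in electronic energy between the minima at the two ends of the path at ωB97M-V/def2-TZVP//B3LYP-D3(BJ)/def2-SVP in the gas phase lies 11.0 kcal/mol over the calculated value.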